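Look at the step as drawn: `COC[CH2:5][OH:7].CC/[CH:8]=[N:9]/C>>COC[CH:5]=[O:7].CC[CH2:8][NH:9]C`. On the left, C5 carries the hydroxyl group, O7 with H7, along with H5 and a second hydrogen, and its carbon neighbour is a methylene group that bears a methoxy group. In the partner, C8 and N9 are joined by a double bond; C8 carries an ethyl group and one hydrogen, and N9 carries a methyl group. As drawn, from left to right, this step is an uncatalysed transfer of two hydrogens from an alcohol to an imine. What has to change? H5 leaves C5 and ends on C8, while H7 leaves O7 and ends on N9. So the bonds H5-C5 and O7-H7 break, the bonds H5-C8 and H7-N9 form, C5-O7 rises to a double bond and C8-N9 drops to a single bond.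

Where do the geometries come from? The saddle point and the minima on both sides were optimised at B3LYP-D3(BJ)/def2-SVP, and every other level you meet in this case is a single point on those geometries. So you hold the structures still and change the level alone. That leaves you with open questions. How high is the barrier at the geometry's own level? What does each of the other levels do to that number? And what becomes of the reaction energy? The setting, unless another is named: electronic energy, B3LYP-D3(BJ)/def2-SVP, the gas phase, with a barrier measured from the separated molecules.

Let us take the shifts before the barriers, one level at a time. Start with B3LYP/6-31G(d). In electronic energy in the gas phase, the change from B3LYP-D3(BJ)/def2-SVP to B3LYP/6-31G(d)//B3LYP-D3(BJ)/def2-SVP raises the barrier, counted from the separated molecules, by 8.4 kcal/mol. Next comes a different functional on the basis set of the geometry's own level, ωB97X-D/def2-SVP. In electronic energy in the gas phase, the change from B3LYP-D3(BJ)/def2-SVP to ωB97X-D/def2-SVP//B3LYP-D3(BJ)/def2-SVP raises the barrier, counted from the separated molecules, by 3.8 kcal/mol. Then you keep that functional and take another basis set, ωB97X-D/def2-TZVP. In electronic energy in the gas phase, the change from B3LYP-D3(BJ)/def2-SVP to ωB97X-D/def2-TZVP//B3LYP-D3(BJ)/def2-SVP raises the barrier, counted from the separated molecules, by 7.8 kcal/mol.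

Now for the barriers themselves, with the geometry's own level at the head and the others in the same order. Level after level on the same structures (the saddle point and the minima on both sides, from B3LYP-D3(BJ)/def2-SVP), the barrier in electronic energy above the separated molecules in the gas phase reads 20.3 kcal/mol at B3LYP-D3(BJ)/def2-SVP, 28.7 kcal/mol at B3LYP/6-31G(d), 24.1 kcal/mol at ωB97X-D/def2-SVP and 28.1 kcal/mol at ωB97X-D/def2-TZVP.

And the two sides of the step? Take the levels in that order once more. The step as drawn comes out with a -0.2 kcal/mol reaction energy in electronic energy between the separate, relaxed molecules of the two sides at B3LYP-D3(BJ)/def2-SVP in the gas phase. Next stands a -0.1 kcal/mol reaction energy in electronic energy between the separate, relaxed molecules of the two sides at B3LYP/6-31G(d)//B3LYP-D3(BJ)/def2-SVP in the gas phase. Then you have a -1.1 kcal/mol reaction energy in electronic energy between the separate, relaxed molecules of the two sides at ωB97X-D/def2-SVP//B3LYP-D3(BJ)/def2-SVP in the gas phase. The last of the four is a 0.0 kcal/mol reaction energy in electronic energy between the separate, relaxed molecules of the two sides at ωB97X-D/def2-TZVP//B3LYP-D3(BJ)/def2-SVP in the gas phase.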